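`[Cl:9][C:2][Cl:6].FC(F)(F)OC[C:7]#[CH:1]>>FC(F)(F)OC[C:7]1=[CH:1][C:2]1([Cl:9])[Cl:6]`

`[Cl:9][C:2][Cl:6].FC(F)C[C:7]#[CH:1]>>FC(F)C[C:7]1=[CH:1][C:2]1([Cl:9])[Cl:6]`

The two reactions drawn here belong to one class: read from left to right, each is an addition of a singlet carbene to an alkyne (a cyclopropene forms).

In both reactions one partner is dichlorocarbene, whose C2 bears two chlorine atoms, Cl6 and Cl9, and no other substituent. The other partner in both is a terminal alkyne: C1 is the end carbon, with one hydrogen, and C7 is the internal carbon, which carries a methylene carbon. Two bonds form, C2-C1 and C2-C7, and none breaks as drawn. The C1-C7 triple bond becomes a double bond. The one group that is changed stands on the methylene carbon. In the trifluoromethoxy member this carbon bears the trifluoromethoxy group, attached through its oxygen atom. In the difluoromethyl member it bears the difluoromethyl group, attached through its carbon atom. The methylene carbon stands between the group and C7, so the group sits not on a reacting atom but on a neighbour of one. Each product is a cyclopropene, a three-membered ring of C1, C2 and C7. Its C2 keeps both chlorine atoms, its C1 keeps the hydrogen, and its C7 carries the methylene carbon with the group of that member.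

The numbers compared are electronic energies in the gas phase; each structure is the one optimised at B3LYP-D3(BJ)/def2-SVP, whatever the level of its energy; both members' barriers are counted from the separated molecules; at 1.0 kcal/mol or less a gap counts as too close to call.

At M06-2X/def2-TZVP the calculation gives 4.3 kcal/mol for the trifluoromethoxy member and 2.6 kcal/mol for the difluoromethyl member, a gap of 1.7 kcal/mol with the difluoromethyl member as the lower.

The trifluoromethoxy member comes to a barrier of 5.3 kcal/mol at ωB97M-V/def2-TZVP, the difluoromethyl member to one of 3.7 kcal/mol: the difluoromethyl member has the lower barrier, by 1.6 kcal/mol.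

The change from M06-2X/def2-TZVP to ωB97M-V/def2-TZVP moves the trifluoromethoxy member's barrier by +1.0 kcal/mol and the difluoromethyl member's by +1.1 kcal/mol; the gap, the difluoromethyl member's barrier less the trifluoromethoxy member's, goes from -1.7 kcal/mol to -1.6 kcal/mol: a move of 0.1 kcal/mol.

With 135 pairs of 88 reactions of this class counted, 1.8 kcal/mol is the median size of a barrier's move and 0.1 kcal/mol that of a gap's; eight of ten gaps move by 0.2 kcal/mol or less; where the gap is called at M06-2X/def2-TZVP, in 33 pairs, the order holds at ωB97M-V/def2-TZVP in 27, turns in none and is too close to call in 6; this pair is among those counted.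

For a further pair of this class, the gap at ωB97M-V/def2-TZVP is estimated as the gap at M06-2X/def2-TZVP, plus or minus 0.2 kcal/mol in eight cases of ten; against a gap's 0.1 kcal/mol, a barrier's own median move is 1.8 kcal/mol: twice as much or more; these numbers are on the change of level alone, not on how true either level is.

This pair's own move of the gap, 0.1 kcal/mol, lies within the 0.2 kcal/mol that covers eight cases of ten; the order of the two holds, with the difluoromethyl member the lower at M06-2X/def2-TZVP as at ωB97M-V/def2-TZVP.

How often such an estimate holds was counted on some computed cases of the class; for further cases it may hold less often.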